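On seeing `C[CH:4]([C:2]#[C:7]N)[C:8](=O)[OH:9]`, the forecaster thought of a cyclic decarboxylation in which the acid hydrogen travels round to the far carbon of the alkyne. The drawn structures allow that reading. H9 sits on O9, O9 on C8, C8 on C4, C4 on C2, and C2 is joined to C7 by the triple bond, so a ring of six atoms closes when H9 reaches C7. In the products `C[CH:4]=[C:2]=[CH:7]N` and `O=[C:8]=[O:9]`, C7-H9 forms, O9-H9 breaks and C4-C8 breaks. C4 carries a methyl group and C7 an amino group.

The forecaster reasoned that the release of carbon dioxide would pull the reaction toward the products. It expected the passage through the ring to be costly all the same, because the carboxyl group would have to twist and the hydrogen would have to reach round to the alkyne terminus. The methyl group on C4 was thought to ease the cleavage of the neighbouring carbon-carbon bond. The forecaster argued that the amino group would push electron density toward C2, and that C7 would therefore accept the proton less readily. It also reasoned that the same amino group would stabilise the allene product and so should bring the barrier down somewhat. From this balance the forecaster inferred its value for the barrier. For the geometry it pictured a hydrogen about midway between oxygen and carbon, and it expected the carbon-carbon bond to be stretched as well. The transition state should then lie in the middle of the path.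

The calculation locates a transition state in which the reacting atoms form the ring of six, and the path has a single stage. The starting geometry has O9-H9 at 0.98 Å at the reactant end of the path and C4-C8 at 1.55 Å. The saddle point shows C7-H9 at 1.30 Å and O9-H9 at 1.35 Å and C4-C8 at 1.86 Å at the transition state. On the product side the calculation gives C7-H9 at 1.10 Å at the product end of the path.

How far each bond has changed is a question for the bond orders; by bond order is meant the Wiberg bond order in the IAO basis, by charge the IAO charge, at B3LYP-D3(BJ)/def2-SVP. The calculation gives C7-H9 with a bond order of 0.46 at the transition state, O9-H9 with a bond order of 0.34 and C4-C8 with a bond order of 0.55. Expressed as progress, C7-H9 has covered 50% of the way to its product bond order, O9-H9 has covered 58% of the way to its product bond order, and C4-C8 has covered 40% of the way to its product bond order. For the two breaking bonds, at the transition state, O9-H9 is further along than C4-C8. As an average, the three forming and breaking bonds have made 49% of their change in bond order on average at the transition state. The migrating hydrogen is described by H9 with a charge of 0.35 e at the reactant end of the path and H9 with a charge of 0.28 e at the transition state. The carbon that receives it is described by C7 with a charge of 0.04 e at the reactant end of the path and C7 with a charge of -0.06 e at the transition state.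

The energies need a convention: what follows is electronic energy at ωB97M-V/def2-TZVP on geometries from B3LYP-D3(BJ)/def2-SVP in the gas phase wherever nothing else is named, with each barrier counted from the minimum at the reactant end of the path. The calculation gives a barrier of 40.8 kcal/mol in electronic energy above the minimum at the reactant end of the path at ωB97M-V/def2-TZVP//B3LYP-D3(BJ)/def2-SVP in the gas phase. For the step as a whole it gives a reaction energy of -11.8 kcal/mol in electronic energy between the minima at the two ends of the path at ωB97M-V/def2-TZVP//B3LYP-D3(BJ)/def2-SVP in the gas phase.

The verdicts can now be taken item by item. On the barrier: the blind forecast of 36.0 kcal/mol for the barrier in electronic energy above the minimum at the reactant end of the path at ωB97M-V/def2-TZVP//B3LYP-D3(BJ)/def2-SVP in the gas phase came out 4.8 kcal/mol too low. On the position of the saddle point: the blind forecast that the transition state would be central holds: the saddle point is central. On the forming bond: the blind forecast of 1.35 Å for C7-H9 at the transition state came out 0.05 Å too long, which counts as a hit. On the oxygen-hydrogen bond: the forecast of 1.25 Å for O9-H9 came out 0.10 Å too short, which counts as a hit.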